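Two cyano groups sit on the reacting alkyne carbons, and a methylene carbon sits next to the ends of the diene. Here is the step: `C1[CH:7]=[CH:8][CH:1]=[CH:3]1.N#C[C:4]#[C:5]C#N>>N#C[C:4]1=[C:5](C#N)[C@@H:3]2C[C@H:7]1[CH:8]=[CH:1]2`.

C4 and C5 are the alkyne carbons, and each carries a cyano group. C7 and C3 are the ends of the diene in the five-membered ring. Both are bonded to the ring's methylene carbon. The step drawn here, read from left to right, is a Diels-Alder reaction with an alkyne as the dienophile.

I count the changes. C7-C4 forms. C3-C5 forms. C7-C8 drops to a single bond, and so does C1-C3. C8-C1 rises to a double bond. C4-C5 goes from triple to double as drawn. At the transition state the reacting atoms form a ring of six atoms.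

Now I ask how high the barrier is. The forecaster reasoned that the two cyano groups would make the alkyne strongly electron-poor. It reasoned that this would speed the reaction with the electron-rich diene. The forecaster argued that the ring would already lock the diene in its reactive geometry. It expected a barrier well below that of an unactivated alkyne.

I turn to the energy of the whole step. The forecaster reasoned that new sigma bonds would replace a weak alkyne pi bond and a diene pi bond. It expected the bicyclic product to pay some of that gain back. It still expected a strongly exothermic step.

I fix my terms before any number. Here the level is ωB97M-V/def2-TZVP//B3LYP-D3(BJ)/def2-SVP in the gas phase, energies are told in electronic energy and a barrier is measured from the separated molecules, save where something else is named. The calculation gives a barrier of 10.1 kcal/mol above the separated molecules, in electronic energy at ωB97M-V/def2-TZVP//B3LYP-D3(BJ)/def2-SVP in the gas phase. The blind forecast of 10.0 kcal/mol for the barrier in electronic energy above the separated molecules at ωB97M-V/def2-TZVP//B3LYP-D3(BJ)/def2-SVP in the gas phase was 0.1 kcal/mol too low, which counts as a hit.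

That is the bare electronic energy. Now I change the kind of energy, one term at a time. Zero-point energy is the vibrational energy a molecule keeps even at absolute zero. Including it, I get a barrier of 11.5 kcal/mol above the separated molecules, in electronic energy with zero-point energy at ωB97M-V/def2-TZVP//B3LYP-D3(BJ)/def2-SVP in the gas phase. Enthalpy comes next, with a barrier of 10.8 kcal/mol above the separated molecules, in enthalpy at ωB97M-V/def2-TZVP//B3LYP-D3(BJ)/def2-SVP in the gas phase. I move on to free energy and write down a barrier of 21.8 kcal/mol above the separated molecules, in free energy (harmonic, 1 atm) at ωB97M-V/def2-TZVP//B3LYP-D3(BJ)/def2-SVP in the gas phase. Then I treat the low modes differently and reach a barrier of 22.1 kcal/mol above the separated molecules, in free energy (low modes after Grimme, 1 atm) at ωB97M-V/def2-TZVP//B3LYP-D3(BJ)/def2-SVP in the gas phase. Now I change the standard state. For the harmonic case I commit to a barrier of 20.0 kcal/mol above the separated molecules, in free energy (harmonic, 1 M) at ωB97M-V/def2-TZVP//B3LYP-D3(BJ)/def2-SVP in the gas phase. For the low-mode case I commit to a barrier of 20.2 kcal/mol above the separated molecules, in free energy (low modes after Grimme, 1 M) at ωB97M-V/def2-TZVP//B3LYP-D3(BJ)/def2-SVP in the gas phase.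

Next I keep the geometries and change the level. With the saddle point and the minima on both sides kept as optimised at B3LYP-D3(BJ)/def2-SVP, the barrier in electronic energy above the separated molecules in the gas phase comes to 6.5 kcal/mol at B3LYP-D3(BJ)/def2-SVP, 7.7 kcal/mol at M06-2X/6-31G(d), 10.8 kcal/mol at ωB97X-D/6-311+G(d,p), 12.0 kcal/mol at ωB97X-D/def2-TZVP and 10.1 kcal/mol at ωB97M-V/def2-TZVP. I set each against the geometry's own level. From B3LYP-D3(BJ)/def2-SVP to M06-2X/6-31G(d)//B3LYP-D3(BJ)/def2-SVP the barrier, counted from the separated molecules, rises by 1.2 kcal/mol; both barriers are in electronic energy in the gas phase. From B3LYP-D3(BJ)/def2-SVP to ωB97X-D/6-311+G(d,p)//B3LYP-D3(BJ)/def2-SVP the barrier, counted from the separated molecules, rises by 4.3 kcal/mol; both barriers are in electronic energy in the gas phase. From B3LYP-D3(BJ)/def2-SVP to ωB97X-D/def2-TZVP//B3LYP-D3(BJ)/def2-SVP the barrier, counted from the separated molecules, rises by 5.5 kcal/mol; both barriers are in electronic energy in the gas phase.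

Last, I surround the molecules with a continuum. I take one solvent, then the other. At B3LYP-D3(BJ)/def2-SVP, in electronic energy, a conductor-like polarizable continuum model of toluene in place of the gas phase lowers the barrier, counted from the separated molecules, by 1.6 kcal/mol. At B3LYP-D3(BJ)/def2-SVP, in electronic energy, the SMD (solvation model based on density) continuum model of toluene in place of the gas phase moves the barrier, counted from the separated molecules, by 0.3 kcal/mol: the two values count as about the same. At B3LYP-D3(BJ)/def2-SVP, in electronic energy, a conductor-like polarizable continuum model of acetonitrile in place of the gas phase lowers the barrier, counted from the separated molecules, by 3.0 kcal/mol. At B3LYP-D3(BJ)/def2-SVP, in electronic energy, the SMD (solvation model based on density) continuum model of acetonitrile in place of the gas phase lowers the barrier, counted from the separated molecules, by 2.3 kcal/mol.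

Where does the step lead? I write down a -40.3 kcal/mol reaction energy between the minima at the two ends of the path, in electronic energy at ωB97M-V/def2-TZVP//B3LYP-D3(BJ)/def2-SVP in the gas phase. I also note a -33.5 kcal/mol reaction energy between the minima at the two ends of the path, in electronic energy at B3LYP-D3(BJ)/def2-SVP in the gas phase. Then comes a -45.0 kcal/mol reaction energy between the separate, relaxed molecules of the two sides, in electronic energy at ωB97M-V/def2-TZVP//B3LYP-D3(BJ)/def2-SVP in the gas phase. The blind forecast of -52.0 kcal/mol for the reaction energy in electronic energy between the separate, relaxed molecules of the two sides at ωB97M-V/def2-TZVP//B3LYP-D3(BJ)/def2-SVP in the gas phase was 7.0 kcal/mol too low.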